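`CC(C)C[C@@H]1C[C@H:1]2[CH:7]=[N:9][C@:3]1(C)[N:4]=[N:2]2`

How high is the barrier for this loss of dinitrogen, and which number should I call the barrier?

Start with what sits on the reacting atoms. C3 carries a methyl group and is bonded to N4 and N9, and its ring neighbour is the methine that bears the isobutyl group. C1 carries one hydrogen and is bonded to N2 and C7, and its remaining neighbour is a ring methylene. N4 is double-bonded to N2, and C7 is double-bonded to N9. Here is the reaction as drawn: `CC(C)C[C@@H]1C[C@H:1]2[CH:7]=[N:9][C@:3]1(C)[N:4]=[N:2]2>>CC(C)C[C@@H]1C[CH:1]=[CH:7][N:9]=[C:3]1C.[N:2]#[N:4]`

As drawn, from left to right, this step is a retro-Diels-Alder loss of dinitrogen from the bicyclic adduct of an azine and an alkene.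

C3-N4 and N2-C1 break, and dinitrogen leaves. In the ring left behind, C3-N9 and C1-C7 each rise to a double bond, and C7-N9 drops to a single bond.

Now look at this as the forecaster did, from the structures alone. The forecaster reasoned that the change from a nitrogen-nitrogen double bond to a triple bond should be an enormous gain. It reasoned that the two new pi bonds should be conjugated in the product ring. It argued that the two lost carbon-nitrogen sigma bonds should be the cost against this. The forecaster expected a strongly downhill reaction. The forecaster thought that the nitrogen bridge should be an especially good leaving fragment. It assumed that the imine bridge should stabilize the forming diene somewhat less than an alkene would. It concluded that the barrier should lie a little above the easiest cases.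

To put a number on the climb, fix the convention: what follows is electronic energy at ωB97M-V/def2-TZVP on geometries from B3LYP-D3(BJ)/def2-SVP in the gas phase wherever nothing else is named, with each barrier counted from the reactant at its lowest located minimum. The calculation places the saddle point at a barrier of 10.6 kcal/mol in electronic energy above the reactant at its lowest located minimum at ωB97M-V/def2-TZVP//B3LYP-D3(BJ)/def2-SVP in the gas phase. As for the height, the blind forecast of 27.0 kcal/mol for the barrier in electronic energy above the reactant at its lowest located minimum at ωB97M-V/def2-TZVP//B3LYP-D3(BJ)/def2-SVP in the gas phase came out 16.4 kcal/mol too high.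

That is one figure for this saddle point, and the kind of energy can be changed. Zero-point energy brings a barrier of 8.9 kcal/mol in electronic energy with zero-point energy above the reactant at its lowest located minimum at ωB97M-V/def2-TZVP//B3LYP-D3(BJ)/def2-SVP in the gas phase. Enthalpy gives a barrier of 9.1 kcal/mol in enthalpy above the reactant at its lowest located minimum at ωB97M-V/def2-TZVP//B3LYP-D3(BJ)/def2-SVP in the gas phase. Free energy comes as a barrier of 8.8 kcal/mol in free energy (harmonic, 1 atm) above the reactant at its lowest located minimum at ωB97M-V/def2-TZVP//B3LYP-D3(BJ)/def2-SVP in the gas phase. Treating the low modes after Grimme yields a barrier of 8.7 kcal/mol in free energy (low modes after Grimme, 1 atm) above the reactant at its lowest located minimum at ωB97M-V/def2-TZVP//B3LYP-D3(BJ)/def2-SVP in the gas phase.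

The standard state is the reference pressure or concentration at which each species is taken to stand when a free energy is quoted, and for dissolved species that reference is a concentration. The harmonic count on that footing stands at a barrier of 8.8 kcal/mol in free energy (harmonic, 1 M) above the reactant at its lowest located minimum at ωB97M-V/def2-TZVP//B3LYP-D3(BJ)/def2-SVP in the gas phase. The Grimme count on the same footing stands at a barrier of 8.7 kcal/mol in free energy (low modes after Grimme, 1 M) above the reactant at its lowest located minimum at ωB97M-V/def2-TZVP//B3LYP-D3(BJ)/def2-SVP in the gas phase.

Next, the starting point of the count. The minimum at the reactant end of the path is a starting point of its own. Counting from there yields a barrier of 10.6 kcal/mol in electronic energy above the minimum at the reactant end of the path at ωB97M-V/def2-TZVP//B3LYP-D3(BJ)/def2-SVP in the gas phase.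

Last, where the step leads. The path shows a reaction energy in electronic energy between the minima at the two ends of the path at ωB97M-V/def2-TZVP//B3LYP-D3(BJ)/def2-SVP in the gas phase that comes to -35.6 kcal/mol. The geometry method shows a reaction energy in electronic energy between the minima at the two ends of the path at B3LYP-D3(BJ)/def2-SVP in the gas phase that comes to -33.7 kcal/mol. The separate molecules show a reaction energy in electronic energy between the separate, relaxed molecules of the two sides at ωB97M-V/def2-TZVP//B3LYP-D3(BJ)/def2-SVP in the gas phase that comes to -34.3 kcal/mol. The blind forecast of -45.0 kcal/mol for the reaction energy in electronic energy between the separate, relaxed molecules of the two sides at ωB97M-V/def2-TZVP//B3LYP-D3(BJ)/def2-SVP in the gas phase came out 10.7 kcal/mol too low.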